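Start with the groups on the reacting atoms of `C[Si:6](C)(C)[N:1](c1cc(F)cc(F)c1)[CH:7]=[O:2]>>C[Si:6](C)(C)[O:2]/[CH:7]=[N:1]/c1cc(F)cc(F)c1`: on the left, N1 carries a trimethylsilyl group, a formyl group and a phenyl ring with two fluorine atoms. As drawn, from left to right, this step is a 1,3-shift of a silyl group from nitrogen to oxygen.

What is the molecule on the left, then? It is `C[Si:6](C)(C)[N:1]([CH:7]=[O:2])c1cc(F)cc(F)c1`, a neutral molecule in which N1 has three single bonds: to Si6, to C7 and to a ring carbon. Si6 bears three methyl groups besides N1. C7 bears one hydrogen, and its double bond goes to O2, an oxygen with no other partner. Where do the fluorine atoms stand? Each one is meta to the ring carbon on N1, and neither is bonded to a reacting atom.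

And on the right? You have `C[Si:6](C)(C)[O:2]/[CH:7]=[N:1]/c1cc(F)cc(F)c1`, a neutral isomer of the molecule on the left. Here O2 has two single bonds, one to Si6 and one to C7. Si6 bears its three methyl groups and O2. C7 carries one hydrogen and a double bond to N1, and N1 has the ring carbon as its other partner.

Which bonds are new, and which are gone? Si6-O2 forms and Si6-N1 breaks: Si6 passes from N1 to O2. What happens around C7 as drawn? N1-C7 rises to a double bond, and C7-O2 drops to a single bond. C7 stands between N1 and O2, bonded to both on either side.

The two levels differ in how the energy is computed, not in the structures: the geometries are those of B3LYP-D3(BJ)/def2-SVP; reaction energies are differences between the reactant and the product, each at its lowest located minimum; the energies are electronic, in the gas phase. The reaction energy of this step is 1.5 kcal/mol at B3LYP-D3(BJ)/def2-SVP, -0.1 kcal/mol at B3LYP-D3(BJ)/def2-TZVP; that is a shift of -1.6 kcal/mol; the two levels give the reaction energy opposite signs. Within the class, over 198 counted steps, the shift has a median of -1.7 kcal/mol, eight of ten from -2.3 kcal/mol to -1.5 kcal/mol; among those counted, this step lies inside that span. On a further step of the class, the class's rule gives that step's reaction energy at B3LYP-D3(BJ)/def2-TZVP as the one at B3LYP-D3(BJ)/def2-SVP less 1.7 kcal/mol, allowing 0.6 kcal/mol (how far that span reaches from its median); the margin tells how well the one level can stand in for the other in this class, not how accurate either is. This step by the rule: 1.5 kcal/mol less 1.7 kcal/mol comes to -0.2 kcal/mol; at B3LYP-D3(BJ)/def2-TZVP the calculation gives -0.1 kcal/mol, 0.1 kcal/mol away, inside the margin.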